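The forecaster could see no number from any calculation, no energy, no length and no bond order. It could see the drawn structures: `C1C[C:3](=[CH2:7])[C:8]1=[CH2:5].COC(=O)OC[CH:1]=[O:6]>>COC(=O)OC[C@@H:1]1[CH2:5][C:8]2=[C:3](CC2)[CH2:7][O:6]1`.

The step drawn here, read from left to right, is a hetero-Diels-Alder reaction of a diene with a heterodienophile.

Partner A is `[CH2:5]=[C:8]1CC[C:3]1=[CH2:7]`, which bears C3, C5, C7 and C8, and partner B is `COC(=O)OC[CH:1]=[O:6]`, which bears C1 and O6.

What can be read off the drawing? Partner A is a four-membered ring in which the neighbouring atoms C3 and C8 each carry a methylene end, C7 on C3 and C5 on C8. Partner B is an aldehyde whose carbonyl joins C1 to O6, and C1 also bears a methylene linked through oxygen to the carbonate group. Two bonds form, C5-C1 and C7-O6. C8-C3 rises to a double bond, while C5-C8, C3-C7 and C1-O6 each drop to a single bond. The product holds a six-membered ring with O6 in it, fused to the four-membered ring.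

What should such a step cost? The forecaster reasoned that the four-membered ring would hold the diene ready and spare it any conformational penalty. It thought the aldehyde would be only mildly activated and a weak partner for the diene. It also expected a large entropy cost for joining two molecules. The free-energy barrier was expected to be set by these two costs.

What should the saddle point look like? The forecaster expected C5 to attack C1 first because the aldehyde's lowest empty orbital should be concentrated on that carbon. It expected C5-C1 to be well advanced at the transition state, and it expected C7-O6 to lag and stay clearly longer. The forecaster concluded that a transition state with one bond advanced and the other still long should be neither clearly early nor late, and that it should be central.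

How high is the climb in the calculation? For the energies, here the level is B3LYP-D3(BJ)/def2-TZVP//B3LYP-D3(BJ)/def2-SVP in the gas phase, energies are told in free energy (harmonic, 1 atm) and a barrier is measured from the separated molecules, save where something else is named. Between the two sides of the step stands a reaction energy of 2.4 kcal/mol at B3LYP-D3(BJ)/def2-TZVP//B3LYP-D3(BJ)/def2-SVP in the gas phase, in free energy (harmonic, 1 atm), between the separate, relaxed molecules of the two sides. Of the two frontier pairings, the gap from the HOMO of partner A to the LUMO of partner B at B3LYP-D3(BJ)/def2-SVP, 5.2 eV, is smaller than the gap from the HOMO of partner B to the LUMO of partner A at B3LYP-D3(BJ)/def2-SVP, 6.2 eV. The electronic side of the climb can be split by partner. The 26.0 kcal/mol of electronic energy to distort partner A, the 18.7 kcal/mol of electronic energy to distort partner B and the electronic interaction energy of -26.3 kcal/mol between them add up to the barrier of 18.4 kcal/mol in electronic energy above the separated molecules at B3LYP-D3(BJ)/def2-SVP in the gas phase. The full climb in free energy is a barrier of 37.1 kcal/mol at B3LYP-D3(BJ)/def2-TZVP//B3LYP-D3(BJ)/def2-SVP in the gas phase, in free energy (harmonic, 1 atm), above the separated molecules. The blind forecast of 29.0 kcal/mol for the barrier in free energy (harmonic, 1 atm) above the separated molecules at B3LYP-D3(BJ)/def2-TZVP//B3LYP-D3(BJ)/def2-SVP in the gas phase lies 8.1 kcal/mol under the calculated value.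

How long are the two forming bonds at the saddle point? The reacting atoms form a ring of six atoms at the transition state, in the exo form. This structure has a single imaginary frequency of 520i cm-1. C5-C1 makes up 61% of the stretching of the two forming bonds in the imaginary mode, and C7-O6 makes up 39% of the stretching of the two forming bonds in the imaginary mode.

The path ends with C5-C1 at 1.55 Å at the product end of the path, and the saddle point shows C5-C1 at 2.03 Å at the transition state. The forecast of 2.10 Å for C5-C1 is 0.07 Å longer than the calculated value and counts as a hit.

The new carbon-oxygen bond ends the path with C7-O6 at 1.42 Å at the product end of the path, and the optimised saddle point has C7-O6 at 2.02 Å at the transition state. The forecast of 2.32 Å for C7-O6 is 0.30 Å longer than the calculated value.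

How far has the bonding come at that point? Bond orders are Wiberg bond orders in the IAO basis and charges are IAO charges, at B3LYP-D3(BJ)/def2-SVP. The two new bonds show a C5-C1 bond order of 0.49 at the transition state and a C7-O6 bond order of 0.36. In the frame of partner A the same structure has a C8-C3 bond order of 1.36, a C5-C8 bond order of 1.38 and a C3-C7 bond order of 1.45. The carbonyl of partner B stands at a C1-O6 bond order of 1.42. The oxygen O6 starts from a charge of -0.38 e on O6 at the reactant end of the path and arrives at a charge of -0.46 e on O6 at the transition state. The methylene end C7 goes from a charge of -0.31 e on C7 at the reactant end of the path to a charge of -0.13 e on C7 at the transition state. Along the path the bonds change in one stage. C5-C1 has made 50% of its change in bond order at the transition state, and C7-O6 has made 38% of its change in bond order. On average the two forming bonds stand at 44% of their change in bond order. The blind forecast that the transition state would be central holds: the saddle point is central. For steps of this kind the more reliable ωB97M-V/def2-TZVP puts the reaction energy about 8 kcal/mol lower than B3LYP-D3(BJ)/def2-TZVP does, which would make it about -6 kcal/mol in free energy for this step. In free energy the step is therefore downhill, not uphill.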